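Two bonds have to change in `Fc1cccc([C:1]2=[CH:2][C@@H:5]([B:7]3OCCO3)[CH:6]=[CH:8]2)c1>>Fc1cccc([C:1]2=[CH:8][C@H:6]([B:7]3OCCO3)[CH:5]=[CH:2]2)c1`: B7-C6 forms and B7-C5 breaks. B7 is the boron atom, held in a five-membered ring with two oxygens and a pair of methylene carbons. C5 and C6 are neighbours in the carbon ring, so the boron passes to the adjacent ring carbon. The drawn double bonds change places as well: C5-C2 rises to a double bond and C8-C1 rises to a double bond, while C6-C8 drops to a single bond and C1-C2 drops to a single bond. The fluorinated benzene ring stands on C1 on both sides.

The step drawn here, read from left to right, is a [1,5]-sigmatropic shift of a boryl group around a cyclopentadiene ring. The two sides of this step are mirror images of one molecule, which a drawing without stereo marks does not show: the step is degenerate.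

How high is the saddle point between the two sides? And how far does that number differ from level to level? The saddle point and the minima on both sides were optimised at B3LYP-D3(BJ)/def2-SVP, and each other level here is a single point on those structures. The level is B3LYP-D3(BJ)/def2-SVP in the gas phase, the energies are given in electronic energy and a barrier is counted from the reactant at its lowest located minimum, unless something else is named.

The height of the saddle point comes next. The optimised structures carry a 13.5 kcal/mol barrier in electronic energy above the reactant at its lowest located minimum at B3LYP-D3(BJ)/def2-SVP in the gas phase. One single point on these structures returns a 14.6 kcal/mol barrier in electronic energy above the reactant at its lowest located minimum at B3LYP/6-31G(d)//B3LYP-D3(BJ)/def2-SVP in the gas phase. Another functional gives a 10.1 kcal/mol barrier in electronic energy above the reactant at its lowest located minimum at PBE0-D3(BJ)/def2-SVP//B3LYP-D3(BJ)/def2-SVP in the gas phase. Next in the series stands a 12.8 kcal/mol barrier in electronic energy above the reactant at its lowest located minimum at ωB97X-D/def2-SVP//B3LYP-D3(BJ)/def2-SVP in the gas phase. The series closes with a 13.6 kcal/mol barrier in electronic energy above the reactant at its lowest located minimum at ωB97M-V/def2-TZVP//B3LYP-D3(BJ)/def2-SVP in the gas phase.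

What separates the two ends of the step in energy? The optimised minima have a reaction energy of 0.0 kcal/mol in electronic energy between the reactant and the product, each at its lowest located minimum at B3LYP-D3(BJ)/def2-SVP in the gas phase. The next two single points give a reaction energy of 0.0 kcal/mol in electronic energy between the reactant and the product, each at its lowest located minimum at B3LYP/6-31G(d)//B3LYP-D3(BJ)/def2-SVP in the gas phase and a reaction energy of 0.0 kcal/mol in electronic energy between the reactant and the product, each at its lowest located minimum at PBE0-D3(BJ)/def2-SVP//B3LYP-D3(BJ)/def2-SVP in the gas phase. The remaining two give a reaction energy of 0.0 kcal/mol in electronic energy between the reactant and the product, each at its lowest located minimum at ωB97X-D/def2-SVP//B3LYP-D3(BJ)/def2-SVP in the gas phase and a reaction energy of 0.0 kcal/mol in electronic energy between the reactant and the product, each at its lowest located minimum at ωB97M-V/def2-TZVP//B3LYP-D3(BJ)/def2-SVP in the gas phase.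

How large is each difference in the barrier, set against the level of the optimised structures? Taking the series in the same order, from B3LYP-D3(BJ)/def2-SVP to B3LYP/6-31G(d)//B3LYP-D3(BJ)/def2-SVP the barrier, counted from the reactant at its lowest located minimum, rises by 1.1 kcal/mol; both barriers are in electronic energy in the gas phase. For the next single point, from B3LYP-D3(BJ)/def2-SVP to PBE0-D3(BJ)/def2-SVP//B3LYP-D3(BJ)/def2-SVP the barrier, counted from the reactant at its lowest located minimum, falls by 3.4 kcal/mol; both barriers are in electronic energy in the gas phase. Then comes the third of the series: from B3LYP-D3(BJ)/def2-SVP to ωB97X-D/def2-SVP//B3LYP-D3(BJ)/def2-SVP the barrier, counted from the reactant at its lowest located minimum, moves by 0.7 kcal/mol: the two values count as about the same; both barriers are in electronic energy in the gas phase. At the end of the series, from B3LYP-D3(BJ)/def2-SVP to ωB97M-V/def2-TZVP//B3LYP-D3(BJ)/def2-SVP the barrier, counted from the reactant at its lowest located minimum, moves by 0.1 kcal/mol: the two values count as about the same; both barriers are in electronic energy in the gas phase.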